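`CCC(=O)/[CH:3]=[CH:2]/[CH2:1][CH2:8]/[CH:6]=[CH:9]/C`

Six carbon atoms, C3, C2, C1, C8, C6 and C9, make up the ring in which every bond of this step changes. In the reactant `CCC(=O)/[CH:3]=[CH:2]/[CH2:1][CH2:8]/[CH:6]=[CH:9]/C` they stand in an open chain: C3 carries the ketone group, C9 carries a methyl group, and the two methylene carbons C1 and C8 join the two alkene units in the middle. The product is `CCC(=O)[C@H:3]([C@H:9](C)[CH:6]=[CH2:8])[CH:2]=[CH2:1]`. Reading one structure against the other gives the whole list of changes. C9-C3 forms, joining the two ends of the chain. C8-C1 breaks in the middle. C2-C3 and C9-C6 each drop to a single bond, while C1-C2 and C6-C8 each rise to a double bond. C1 and C8 end as terminal vinyl carbons, and C3 and C9 become neighbouring stereocentres. At the optimised saddle point the six reacting atoms lie in a ring of boat shape, with the enone part s-trans.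

How high does this saddle point stand above the open chain? And does one saddle point have one barrier, or does the figure depend on the method that evaluates the energy at the same geometries? An energy needs its convention stated: barriers are counted from the reactant at its lowest located minimum; unless something else is named they are given in electronic energy, in the gas phase, at ωB97M-V/def2-TZVP//B3LYP-D3(BJ)/def2-SVP. Under that convention the step has a barrier of 46.4 kcal/mol in electronic energy above the reactant at its lowest located minimum at ωB97M-V/def2-TZVP//B3LYP-D3(BJ)/def2-SVP in the gas phase.

The geometries are now kept as they are, and only the method for the energy is exchanged. Side by side, the barrier in electronic energy above the reactant at its lowest located minimum in the gas phase, always with the saddle point and the minima on both sides as optimised at B3LYP-D3(BJ)/def2-SVP, comes to 38.3 kcal/mol at B3LYP-D3(BJ)/def2-SVP, 44.6 kcal/mol at B3LYP/6-31G(d), 44.0 kcal/mol at M06-2X/def2-TZVP, 46.0 kcal/mol at ωB97X-D/6-311+G(d,p) and 46.4 kcal/mol at ωB97M-V/def2-TZVP. Each alternative can also be set against the method that produced the geometries. For the first, in electronic energy in the gas phase, the change from B3LYP-D3(BJ)/def2-SVP to B3LYP/6-31G(d)//B3LYP-D3(BJ)/def2-SVP raises the barrier, counted from the reactant at its lowest located minimum, by 6.3 kcal/mol. For the second, in electronic energy in the gas phase, the change from B3LYP-D3(BJ)/def2-SVP to M06-2X/def2-TZVP//B3LYP-D3(BJ)/def2-SVP raises the barrier, counted from the reactant at its lowest located minimum, by 5.6 kcal/mol. For the third, in electronic energy in the gas phase, the change from B3LYP-D3(BJ)/def2-SVP to ωB97X-D/6-311+G(d,p)//B3LYP-D3(BJ)/def2-SVP raises the barrier, counted from the reactant at its lowest located minimum, by 7.6 kcal/mol.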